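A forecaster's first thought on seeing this step goes to the two new bonds that the drawing demands: `[CH2:8]=[O+:3][O-:4].c1cc([CH:1]=[CH2:9])ccn1>>c1cc([C@H:1]2[O:4][O:3][CH2:8][CH2:9]2)ccn1`. The step drawn here, read from left to right, is a 1,3-dipolar cycloaddition of a carbonyl oxide to an alkene. Partner A is `[CH2:8]=[O+:3][O-:4]`, which bears O3, O4 and C8, and partner B is `[CH2:9]=[CH:1]c1ccncc1`, which bears C1 and C9. Partner A carries a formal plus charge on O3 and a formal minus charge on O4. C1 and C9 make up the vinyl group, which stands on the pyridine ring opposite the ring nitrogen. C8 joins C9, and O4 joins C1. C8-O3 drops to a single bond, and C9-C1 drops to a single bond. The product holds a five-membered ring with an oxygen-oxygen bond.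

What should such a step cost? The forecaster reasoned that both new bonds would form at once while the two pi bonds were consumed. It concluded that the step would be strongly exothermic. The forecaster inferred its barrier above the separated molecules from that exothermicity. It judged that the pyridyl group would weaken any stabilisation of positive character at C1, yet that conjugation would lower the frontier orbital of the alkene.

And the look of the crossing point? The same exothermicity should place the transition state early on the path. The forecaster reasoned that C8 was the electrophilic end of the dipole and that C9 was the more nucleophilic alkene carbon. It expected C8-C9 to be the shorter of the two contacts at the transition state and O4-C1 to be the longer one.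

The calculation locates a saddle point with a single imaginary frequency of 140i cm-1, and its shape is endo. How wide is the distance between C8 and C9 there? The optimised structures hold C8-C9 measuring 1.54 Å at the product end of the path, and the saddle point holds C8-C9 measuring 2.51 Å at the transition state. The forecast of 2.22 Å for C8-C9 was 0.29 Å too short.

The other new bond joins an oxygen to a carbon. Here the path closes with O4-C1 measuring 1.42 Å at the product end of the path, and the saddle point has O4-C1 measuring 2.52 Å at the transition state. The forecast of 2.45 Å for O4-C1 was 0.07 Å too short, which counts as a hit.

Energies enter now, and what follows is enthalpy at ωB97M-V/def2-TZVP on geometries from B3LYP-D3(BJ)/def2-SVP in the gas phase wherever nothing else is named, with each barrier counted from the separated molecules. From one side of the drawn step to the other, the calculation arrives at a reaction energy in enthalpy between the separate, relaxed molecules of the two sides at ωB97M-V/def2-TZVP//B3LYP-D3(BJ)/def2-SVP in the gas phase that comes to -66.6 kcal/mol.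

Each molecule must change shape to reach the saddle point. The electronic distortion energy of partner B at B3LYP-D3(BJ)/def2-SVP in the gas phase, 1.0 kcal/mol, is smaller than that of partner A, 2.3 kcal/mol. Set against these costs is an electronic interaction energy of -9.8 kcal/mol between the two distorted partners at the transition state at B3LYP-D3(BJ)/def2-SVP in the gas phase. The frontier orbitals of the two molecules offer two pairings. The gap from the HOMO of partner A to the LUMO of partner B at B3LYP-D3(BJ)/def2-SVP, 5.1 eV, is larger than the gap from the HOMO of partner B to the LUMO of partner A at B3LYP-D3(BJ)/def2-SVP, 4.4 eV.

How high is the climb? Counted from the complex, the figure is a barrier in enthalpy above the complex of the two partners at ωB97M-V/def2-TZVP//B3LYP-D3(BJ)/def2-SVP in the gas phase that comes to 2.2 kcal/mol. Counted from the separated molecules, the calculation has a barrier in enthalpy above the separated molecules at ωB97M-V/def2-TZVP//B3LYP-D3(BJ)/def2-SVP in the gas phase that comes to -2.8 kcal/mol. The blind forecast of 4.5 kcal/mol for the barrier in enthalpy above the separated molecules at ωB97M-V/def2-TZVP//B3LYP-D3(BJ)/def2-SVP in the gas phase was 7.3 kcal/mol too high. The separated molecules first bind to a complex that lies 5.0 kcal/mol below them; the saddle point lies above that complex and below the separated molecules: hence the minus sign.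

How far have the bonds travelled at the saddle point? Bond orders are Wiberg bond orders in the IAO basis and charges are IAO charges, at B3LYP-D3(BJ)/def2-SVP. The two new bonds stand at C8-C9 with a bond order of 0.18 at the transition state and O4-C1 with a bond order of 0.13. The two bonds drawn double carry C8-O3 with a bond order of 1.46 and C9-C1 with a bond order of 1.72. Charge moves between the molecules as well: partner A has taken up 0.04 e of charge at the transition state, and partner B has given up 0.04 e of charge at the transition state. C8-C9 stands at 18% of its change in bond order at the transition state, and O4-C1 stands at 12% of its change in bond order. The two forming bonds have made 15% of their change in bond order on average. On the position of the saddle point along the path, the blind forecast that the transition state would be early holds: the saddle point is early.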